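Exam question: take the step `COC[C@:4]1([Cl:7])[N:2]=[N:6]1>>COC[C:4][Cl:7].[N:2]#[N:6]` from its drawn structures to its barrier. How far apart do C4 and the two nitrogens stand at the top of the path, and how high is that top?

The reactant `COC[C:4]1([Cl:7])[N:2]=[N:6]1` holds a three-membered ring of one carbon and two nitrogens, with a double bond between the nitrogens. C4 is the ring carbon, and it also bears the chlorine Cl7 and a methoxymethyl group. On the product side the ring is gone: N2 and N6 leave as `[N:2]#[N:6]`, joined by a triple bond, and C4 in `COC[C:4][Cl:7]` keeps two neighbours, Cl7 and the methylene carbon of the side chain. C4-N2 and C4-N6 break. The step drawn here, read from left to right, is a loss of dinitrogen from a diazirine to a carbene.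

Two questions stand open from the drawing. Do the two ring bonds lengthen alike? And what becomes of N2-N6 and C4-Cl7 on the way?

In the calculation the ring starts with C4-N2 measuring 1.45 Å at the reactant end of the path and C4-N6 measuring 1.45 Å. The optimised saddle point has 1.77 Å for C4-N2 and 2.07 Å for C4-N6 at the transition state. Charges are IAO charges and bond orders are Wiberg bond orders in the IAO basis, at B3LYP-D3(BJ)/def2-SVP. How much of each ring bond survives there? The bond order of C4-N6 at the transition state, 0.49, is smaller than that of C4-N2, 0.63. As for progress, C4-N2 stands at 35% of its change in bond order at the transition state, and C4-N6 stands at 49% of its change in bond order. On average the two breaking bonds stand at 42% of their change in bond order. Where between reactant and product does this structure lie? This is a central transition state. Does the path stop at an intermediate on the way? The path runs in one stage.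

What bond orders do N2-N6 and C4-Cl7 carry at this same point? The structure has an N2-N6 bond order of 2.40 at the transition state and a C4-Cl7 bond order of 1.17.

Does C4 take up or give up electrons as its ring bonds stretch? The calculation assigns C4 with a charge of 0.12 e at the reactant end of the path, and the saddle point has C4 with a charge of -0.08 e at the transition state.

Only now comes the energy. Unless something else is named, an energy here is an electronic energy at ωB97M-V/def2-TZVP on geometries from B3LYP-D3(BJ)/def2-SVP in the gas phase, and a barrier is counted from the reactant at its lowest located minimum. The climb comes to a barrier of 33.6 kcal/mol in electronic energy above the reactant at its lowest located minimum at ωB97M-V/def2-TZVP//B3LYP-D3(BJ)/def2-SVP in the gas phase. The step ends at a reaction energy of 7.2 kcal/mol in electronic energy between the separate, relaxed molecules of the two sides at ωB97M-V/def2-TZVP//B3LYP-D3(BJ)/def2-SVP in the gas phase.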